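Which bonds have to be made and broken in `CC(C)C[C:5](=O)[O:7]/[C:4](C)=[N:2]/C>>CC(C)C[C:5](=O)[N:2](C)[C:4](C)=[O:7]`? The step drawn here, read from left to right, is a Mumm rearrangement. You need one new bond, N2-C5, and one lost bond, O7-C5. What is the molecule on the left? It is an open chain with no ring, an isoimide. C4 carries a methyl group, a double bond to N2 and a single bond to O7. N2 carries a methyl group of its own. O7 links C4 to C5, and C5 is a carbonyl carbon bearing an isobutyl group through that group's methylene carbon. What stands on the right? It is an imide, again an open chain. N2 is now bonded to three carbons: its methyl carbon and the two carbonyl carbons, C4 and C5. Where does C5 go? C5 passes from O7 to N2. And what happens at C4? C4-O7 rises to a double bond and C4-N2 drops to a single bond, which makes C4 the carbonyl carbon of an acetyl group. Count the atoms on each side and you find the two molecules are isomers. Neither bears a formal charge, and the nitrogen carries no hydrogen on either side.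

Both levels are run on one set of geometries, from B3LYP-D3(BJ)/def2-SVP; by reaction energy is meant the difference between the reactant and the product, each at its lowest located minimum; all energies are electronic energies in the gas phase. The reaction energy of this step is -18.5 kcal/mol at B3LYP-D3(BJ)/def2-SVP, -16.2 kcal/mol at B3LYP-D3(BJ)/def2-TZVP; that is a shift of +2.3 kcal/mol. Among the 147 steps counted for this class, the shift has a median of +2.1 kcal/mol, eight of ten from +1.2 kcal/mol to +2.8 kcal/mol; this step, one of those counted, lies inside that span. For a further step of this class, add 2.1 kcal/mol to the value at B3LYP-D3(BJ)/def2-SVP, and the result estimates its reaction energy at B3LYP-D3(BJ)/def2-TZVP; the margin is 0.9 kcal/mol (how far the span above reaches from its median); the margin tells how well the one level can stand in for the other in this class, not how accurate either is. Applied to this step, the rule turns -18.5 kcal/mol into -16.4 kcal/mol (plus 2.1 kcal/mol), where B3LYP-D3(BJ)/def2-TZVP gives -16.2 kcal/mol, a gap of 0.2 kcal/mol, inside the margin.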